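2-furyl member: `c1coc([C@H:6]2[CH:10]=[CH:3][CH2:1][CH:11]=[CH:2]2)c1>>c1coc(-[c:6]2[cH:10][cH:3][cH:1][cH:11][cH:2]2)c1.[H][H]`

4-pyridyl member: `c1cc([C@@H:6]2[CH:10]=[CH:3][CH2:1][CH:11]=[CH:2]2)ccn1>>c1cc(-[c:6]2[cH:10][cH:3][cH:1][cH:11][cH:2]2)ccn1.[H][H]`

Read from left to right, both reactions drawn here are of one class: each is a loss of dihydrogen from a cyclohexa-1,4-diene to an arene.

The single change between the two structures is the group on C6: a 2-furyl group in the 2-furyl member, a 4-pyridyl group in the 4-pyridyl member. The rest of the drawing is the same in both, labels included. The 2-furyl group is a five-membered furan ring with one oxygen, attached through the carbon next to that oxygen. The 4-pyridyl group is a six-membered pyridine ring with one nitrogen, attached through the carbon opposite that nitrogen.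

Each reactant has a six-membered carbon ring. Going round it: C6, C10, C3, C1, C11, C2, and back to C6. C10-C3 and C11-C2 are drawn double; C6-C10, C6-C2, C3-C1 and C1-C11 are drawn single. C6 carries H6 and the group, and C1 carries H1 and one further hydrogen.

For both members, H6-C6 breaks, C1-H1 breaks, and H6-H1 forms. The changed group therefore sits directly on a reacting atom, C6.

The products are dihydrogen and a benzene ring made up of the same six carbons, still carrying the group on C6.

At 1.0 kcal/mol or less a gap counts as too close to call; the zero of both barriers is the reactant at its lowest located minimum; the kind of energy and the level stay the same throughout: electronic energy, at B3LYP-D3(BJ)/def2-SVP; no structure is optimised anew in the solvent model: the geometries are the gas-phase ones.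

In the gas phase the barrier is 42.8 kcal/mol for the 2-furyl member and 45.3 kcal/mol for the 4-pyridyl member; the 2-furyl member's is the lower by 2.5 kcal/mol.

In a conductor-like polarizable continuum model of acetonitrile, the 2-furyl member has a barrier of 42.5 kcal/mol and the 4-pyridyl member one of 45.1 kcal/mol: the two lie 2.6 kcal/mol apart, and the 2-furyl member has the lower barrier.

The 2-furyl member's barrier moves by -0.3 kcal/mol from the gas phase to the conductor-like model of acetonitrile, the 4-pyridyl member's by -0.2 kcal/mol: the gap (the 4-pyridyl member's barrier less the 2-furyl member's) goes from +2.5 kcal/mol to +2.6 kcal/mol and so moves by 0.1 kcal/mol.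

For the 107 pairs counted in this class, which 71 reactions make up, a gap moves by 0.1 kcal/mol in the median where a barrier moves by 0.3 kcal/mol (sizes alone), and by 0.2 kcal/mol or less in eight pairs of ten; among the 45 pairs with a called gap in the gas phase the order is the same in the conductor-like model of acetonitrile for 44, the other way round for none and too close to call for 1; this pair is one of those counted.

Should a further pair of this class come up, the gap in the gas phase carries over to the conductor-like model of acetonitrile as it is, within 0.2 kcal/mol in eight cases of ten; against a gap's 0.1 kcal/mol, a barrier's own median move is 0.3 kcal/mol: twice as much or more; these numbers leave aside how near the continuum model comes to the truth.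

Worked on this pair: a move of 0.1 kcal/mol, within the allowance of 0.2 kcal/mol; the pair's order holds: the 2-furyl member has the lower barrier in the gas phase and in the conductor-like model of acetonitrile.

How often such an estimate holds was counted on some computed cases of the class; for further cases it may hold less often.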